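What actually happens, bond by bond, when these two molecules react?

Let us begin at the reactant end of the path, with the two partners as drawn and each reacting atom carrying its label: `COC(=O)[c:3]1c(=O)o[cH:5][cH:2][cH:9]1.c1csc([CH:1]=[CH2:7])c1>>COC(=O)[C@:3]12C(=O)O[C@H:5]([CH:2]=[CH:9]1)[CH2:7][C@@H:1]2c1cccs1`.

The step drawn here, read from left to right, is a Diels-Alder reaction of a 2-pyrone with an alkene.

Read the left-hand molecule atom by atom. It is a ring of six atoms, five carbons and one oxygen, and one of those carbons is a carbonyl carbon joined to the ring oxygen. Going round from that carbonyl carbon, away from the oxygen, you meet C3, which bears the ester group, then C9, then C2, then C5, which is bonded to the ring oxygen. The other molecule is a thiophene ring with a vinyl group on it: C1 is the vinyl carbon attached to the ring, and C7 is the methylene end.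

Now compare the right side. Two bonds form, C3-C1 and C5-C7. C3 and C5 end up linked by three bridges: the carbonyl carbon with the ring oxygen, C9 with C2, and C1 with C7. C1-C7 drops to a single bond. C3-C9 drops to a single bond, C2-C5 drops to a single bond, and C9-C2 rises to a double bond.

Two conventions come in here. The level is B3LYP-D3(BJ)/def2-SVP in the gas phase and the energies are given in electronic energy, unless something else is named; a barrier is counted from the complex of the two partners. By bond order is meant the Wiberg bond order in the IAO basis.

Take the atoms of the two new bonds, C3 with C1 and C5 with C7. 2% into the stretch of the path in which the bonds change, the electronic energy at B3LYP-D3(BJ)/def2-SVP in the gas phase stands at 8.1 kcal/mol above the complex of the two partners; C3-C1 is 2.86 Å long (bond order 0.03), C5-C7 is 2.54 Å long (0.08).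

Where does the transition state lie? The transition state lies at 35% of the stretch of the path in which the bonds change. The calculation assigns that saddle point a barrier in electronic energy above the complex of the two partners at B3LYP-D3(BJ)/def2-SVP in the gas phase that comes to 19.0 kcal/mol. Right beside it stands a barrier in electronic energy above the complex of the two partners at ωB97M-V/def2-TZVP//B3LYP-D3(BJ)/def2-SVP in the gas phase that comes to 23.1 kcal/mol.

Which of the two new bonds has come further at the transition state? At the transition state, C3-C1 is less advanced than C5-C7. And how far have the bond changes come there? Judged by how far the bond changes have come at the transition state, 36% on average (under 40% early, over 60% late), the transition state is early; the per cent of the stretch says where it lies on the way, which is another measure.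

Do the two new bonds change together or one after the other? Along the path C5-C7 changes before C3-C1. In numbers, C5-C7 is half changed at 34% of the stretch of the path in which the bonds change, and C3-C1 is half changed at 68% of that stretch. In the calculation, the path has a single stage.

Return now to C3 with C1 and to C5 with C7. 77% into the stretch of the path in which the bonds change, the electronic energy at B3LYP-D3(BJ)/def2-SVP in the gas phase stands at 6.3 kcal/mol above the complex of the two partners; C3-C1 is 2.12 Å long (bond order 0.56), C5-C7 is 1.57 Å long (0.93).

The point at 77% of that stretch is not the path's end: its energy stands 19.6 kcal/mol above the minimum at the product end of the path. For the whole step, the calculation finds a reaction energy in electronic energy between the minima at the two ends of the path at B3LYP-D3(BJ)/def2-SVP in the gas phase that comes to -13.3 kcal/mol. With the geometries unchanged, a better level, ωB97M-V/def2-TZVP, gives this step a reaction energy of -22.1 kcal/mol.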